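`C[N+:6](C(O)O)([O-:2])[CH3:4]`

Question: what does a second hydroxyl group on the carbon substituent of N6 do to the barrier of a methyl shift from N6 to O2?

Read the structures as drawn. In the dihydroxymethyl member the reaction is `C[N+:6](C(O)O)([O-:2])[CH3:4]>>C[N:6](C(O)O)[O:2][CH3:4]`, in the hydroxymethyl member it is `C[N+:6](CO)([O-:2])[CH3:4]>>C[N:6](CO)[O:2][CH3:4]`. In each reactant N6 carries a formal positive charge and four neighbours: the oxide oxygen O2 with its formal negative charge, the methyl carbon C4, a second methyl group, and the varied group. In each product neither atom bears a formal charge, and C4 sits on O2. Between the two pictures C4-N6 breaks and C4-O2 forms. The varied group is bonded to N6 through its carbon. It stands on an atom that gives up a bond and next to O2, the atom that receives one. The migrating methyl group itself is the same in both members. The one change is a hydroxyl group in place of a hydrogen on that carbon.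

From the structures the forecaster reasoned that the hydroxyl groups could reach the oxide oxygen as donors and would stabilise the reactant. It expected part of this stabilisation to be given up at the transition state, where the oxygen should turn toward the methyl carbon and should hand charge into the new bond. The forecaster argued that two donors would hold the oxygen more tightly than one, so that the member with two hydroxyl groups would give up more. It also thought that the second hydroxyl group would draw electron density from nitrogen and, mistakenly, that this would leave nitrogen less able to take up the developing lone pair, when such withdrawal in fact makes it better able to do so. The forecaster concluded that both effects should act in one direction, that the hydroxymethyl member would have the lower barrier, and that the gap would be a matter of few kilocalories per mole.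

A word on conventions: unless something else is named, an energy here is an electronic energy at B3LYP-D3/TZVP in the gas phase, and a barrier is counted from the reactant as the data set optimised it on its own. The energies are the RGD1 data set's own, at B3LYP-D3/TZVP; the set assigned each saddle point to its reaction with a trained classifier and reports no path followed from any of them at a DFT level; bond orders and charges are ours, at B3LYP-D3(BJ)/def2-SVP on the data set's geometries. On which member it is: the blind forecast that the hydroxymethyl member would have the lower barrier holds: the barrier in electronic energy at B3LYP-D3/TZVP in the gas phase (above the reactant as the data set optimised it on its own) for the hydroxymethyl member, 61.7 kcal/mol, is lower than that for the dihydroxymethyl member, 72.2 kcal/mol. From one member to the other, the barrier in electronic energy at B3LYP-D3/TZVP in the gas phase (above the reactant as the data set optimised it on its own) of the hydroxymethyl member lies 10.5 kcal/mol below that of the dihydroxymethyl member. The blind forecast of 2.0 kcal/mol for the gap by which the hydroxymethyl member would lie below the other, both barriers taken in electronic energy at B3LYP-D3/TZVP in the gas phase (above the reactant as the data set optimised it on its own), came out 8.5 kcal/mol too small.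

Now the two saddle points, bond by bond. Throughout, by bond order is meant the Wiberg bond order in the IAO basis, at B3LYP-D3(BJ)/def2-SVP on the data set's geometries. The group stands on N6. The bonds to ask about are C4-N6 and then C4-O2, and the calculation finds that the two members are about the same in the C4-O2 distance, the C4-N6 distance, the share of its change in bond order that C4-O2 has made and the share of its change in bond order that C4-N6 has made, all at the transition state. As to where the saddle point lies between the two sides, the transition state is central in both members. What remains is the product side, where the reaction energy in electronic energy at B3LYP-D3/TZVP in the gas phase (between the molecules of the two sides, each as the data set optimised it on its own) for the hydroxymethyl member, -5.5 kcal/mol, is lower than that for the dihydroxymethyl member, -2.7 kcal/mol.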